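What is the barrier of the step `COC[C:2]#[N+:5][N-:1][C:9](OC)=[O:4]>>COC[c:2]1[n:5][n:1][c:9](OC)[o:4]1`, and which numbers can stand for its one saddle point?

The bond to be made is C2-O4, between the carbon that carries the methoxymethyl group and the carbonyl oxygen on C9. No bond is drawn as breaking outright. C9-O4 drops to a single bond and N1-C9 rises to a double bond, while C2-N5 goes from the triple bond drawn on the left to a ring bond on the right. The reactant is drawn with a positive charge on N5 and a negative charge on N1, and the product carries neither. The product is a five-membered ring of two carbons, two nitrogens and one oxygen.

The step drawn here, read from left to right, is a ring closure of an N-acyl nitrile imine to a 1,3,4-oxadiazole.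

The ring closes through the carbonyl oxygen of the alkoxycarbonyl group on nitrogen, not through that group's alkoxy oxygen.

How high does the saddle point stand above the reactant? Does that number move when the kind of energy changes, when the method for the energies changes, or when a solvent is added? And where does the step end?

Every answer needs a stated zero. Throughout, barriers are counted from the reactant at its lowest located minimum; unless something else is named they are given in electronic energy, in the gas phase, at ωB97M-V/def2-TZVP//B3LYP-D3(BJ)/def2-SVP. The bottom rung of the ladder is a barrier of 8.8 kcal/mol in electronic energy above the reactant at its lowest located minimum at ωB97M-V/def2-TZVP//B3LYP-D3(BJ)/def2-SVP in the gas phase.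

Zero-point energy comes next, with a barrier of 8.2 kcal/mol in electronic energy with zero-point energy above the reactant at its lowest located minimum at ωB97M-V/def2-TZVP//B3LYP-D3(BJ)/def2-SVP in the gas phase. Enthalpy then gives a barrier of 7.6 kcal/mol in enthalpy above the reactant at its lowest located minimum at ωB97M-V/def2-TZVP//B3LYP-D3(BJ)/def2-SVP in the gas phase.

The free energy of activation is the Gibbs energy of the saddle point minus that of the reactant, each with its thermal and entropic terms at a given temperature and standard state. Treating every mode as harmonic, the calculation arrives at a barrier of 9.1 kcal/mol in free energy (harmonic, 1 atm) above the reactant at its lowest located minimum at ωB97M-V/def2-TZVP//B3LYP-D3(BJ)/def2-SVP in the gas phase. Handling the low modes after Grimme brings a barrier of 8.8 kcal/mol in free energy (low modes after Grimme, 1 atm) above the reactant at its lowest located minimum at ωB97M-V/def2-TZVP//B3LYP-D3(BJ)/def2-SVP in the gas phase. With the standard state changed, the harmonic treatment stands at a barrier of 9.1 kcal/mol in free energy (harmonic, 1 M) above the reactant at its lowest located minimum at ωB97M-V/def2-TZVP//B3LYP-D3(BJ)/def2-SVP in the gas phase. The Grimme treatment then stands at a barrier of 8.8 kcal/mol in free energy (low modes after Grimme, 1 M) above the reactant at its lowest located minimum at ωB97M-V/def2-TZVP//B3LYP-D3(BJ)/def2-SVP in the gas phase.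

The ladder also exists at the level that supplied the geometries. For the vibrational zero point, at B3LYP-D3(BJ)/def2-SVP in the gas phase, electronic energy with zero-point energy in place of electronic energy moves the barrier, counted from the reactant at its lowest located minimum, by 0.6 kcal/mol, which counts as about the same. For the thermal step, at B3LYP-D3(BJ)/def2-SVP in the gas phase, enthalpy in place of electronic energy lowers the barrier, counted from the reactant at its lowest located minimum, by 1.2 kcal/mol. For the free energy with treated low modes, at B3LYP-D3(BJ)/def2-SVP in the gas phase, free energy (low modes after Grimme, 1 atm) in place of electronic energy moves the barrier, counted from the reactant at its lowest located minimum, by 0.0 kcal/mol, which counts as about the same.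

Now the geometries stay fixed and only the method for the energies is exchanged. The barrier in electronic energy above the reactant at its lowest located minimum in the gas phase, always with the saddle point and the minima on both sides as optimised at B3LYP-D3(BJ)/def2-SVP, comes to 11.6 kcal/mol at B3LYP-D3(BJ)/def2-SVP, 11.9 kcal/mol at M06-2X/6-311+G(d,p), 10.8 kcal/mol at ωB97X-D/def2-TZVP and 8.8 kcal/mol at ωB97M-V/def2-TZVP. Set against the level of the geometries, in electronic energy in the gas phase, the change from B3LYP-D3(BJ)/def2-SVP to M06-2X/6-311+G(d,p)//B3LYP-D3(BJ)/def2-SVP moves the barrier, counted from the reactant at its lowest located minimum, by 0.3 kcal/mol, which counts as about the same. Likewise, in electronic energy in the gas phase, the change from B3LYP-D3(BJ)/def2-SVP to ωB97X-D/def2-TZVP//B3LYP-D3(BJ)/def2-SVP moves the barrier, counted from the reactant at its lowest located minimum, by 0.8 kcal/mol, which counts as about the same.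

Last comes a surrounding solvent, treated as a continuum. For one solvent under two models, going from the gas phase to a conductor-like polarizable continuum model of acetonitrile at B3LYP-D3(BJ)/def2-SVP, in electronic energy, moves the barrier, counted from the reactant at its lowest located minimum, by 0.5 kcal/mol, which counts as about the same, and going from the gas phase to the SMD (solvation model based on density) continuum model of acetonitrile at B3LYP-D3(BJ)/def2-SVP, in electronic energy, moves the barrier, counted from the reactant at its lowest located minimum, by 0.4 kcal/mol, which counts as about the same. For a second solvent under the two models, going from the gas phase to a conductor-like polarizable continuum model of toluene at B3LYP-D3(BJ)/def2-SVP, in electronic energy, moves the barrier, counted from the reactant at its lowest located minimum, by 0.2 kcal/mol, which counts as about the same, and going from the gas phase to the SMD (solvation model based on density) continuum model of toluene at B3LYP-D3(BJ)/def2-SVP, in electronic energy, moves the barrier, counted from the reactant at its lowest located minimum, by 0.4 kcal/mol, which counts as about the same.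

What remains is the end of the path, the ring on the right. The step shows a reaction energy of -31.6 kcal/mol in electronic energy between the minima at the two ends of the path at ωB97M-V/def2-TZVP//B3LYP-D3(BJ)/def2-SVP in the gas phase. The path also shows a reaction energy of -21.9 kcal/mol in electronic energy between the minima at the two ends of the path at B3LYP-D3(BJ)/def2-SVP in the gas phase.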